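I start with the groups on the reacting atoms. In the diene `Cl/[CH:8]=[CH:9]\[CH:1]=[CH2:2]`, C8 carries a chlorine and C2 is a plain methylene end. In the alkene `N#C/[CH:7]=[CH:4]/Cl`, C7 carries the cyano group and C4 carries a chlorine. I pair the ends. C2-C4 forms and C8-C7 forms, so a six-membered carbocycle closes, `N#C[C@H:7]1[C@@H:8](Cl)[CH:9]=[CH:1][CH2:2][C@@H:4]1Cl`. C2-C1, C9-C8 and C4-C7 each drop to a single bond. C1-C9 rises to a double bond. At the saddle point the reacting atoms make a ring of six atoms, in the exo shape.

How high is the barrier? And which number do I mean when I say that word? I fix a convention: energies are given in electronic energy at ωB97M-V/def2-TZVP//B3LYP-D3(BJ)/def2-SVP in the gas phase, unless something else is named, and a barrier is counted from the separated molecules. For the bare climb the calculation finds a barrier in electronic energy above the separated molecules at ωB97M-V/def2-TZVP//B3LYP-D3(BJ)/def2-SVP in the gas phase that comes to 28.5 kcal/mol.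

Now I change the kind of energy, one at a time. With the vibrational ground level included I get a barrier in electronic energy with zero-point energy above the separated molecules at ωB97M-V/def2-TZVP//B3LYP-D3(BJ)/def2-SVP in the gas phase that comes to 29.9 kcal/mol. The enthalpy of activation is the enthalpy of the saddle point minus the enthalpy of the starting molecules, thermal terms included. Here it is a barrier in enthalpy above the separated molecules at ωB97M-V/def2-TZVP//B3LYP-D3(BJ)/def2-SVP in the gas phase that comes to 29.1 kcal/mol. Next comes free energy, and going from electronic energy to free energy (harmonic, 1 atm) at B3LYP-D3(BJ)/def2-SVP in the gas phase raises the barrier, counted from the separated molecules, by 14.8 kcal/mol. That leaves a barrier in free energy (harmonic, 1 atm) above the separated molecules at ωB97M-V/def2-TZVP//B3LYP-D3(BJ)/def2-SVP in the gas phase that comes to 43.3 kcal/mol. What does the treatment of the low modes do? I find a barrier in free energy (low modes after Grimme, 1 atm) above the separated molecules at ωB97M-V/def2-TZVP//B3LYP-D3(BJ)/def2-SVP in the gas phase that comes to 43.7 kcal/mol. What does the standard state do? With both choices made, the result is a barrier in free energy (low modes after Grimme, 1 M) above the separated molecules at ωB97M-V/def2-TZVP//B3LYP-D3(BJ)/def2-SVP in the gas phase that comes to 41.8 kcal/mol.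

Now the level, on the same geometries: keeping the structures of the saddle point and of the minima on both sides as B3LYP-D3(BJ)/def2-SVP gave them, the barrier in electronic energy above the separated molecules in the gas phase is 21.0 kcal/mol at B3LYP-D3(BJ)/def2-SVP, 25.0 kcal/mol at B3LYP-D3(BJ)/def2-TZVP, 24.5 kcal/mol at M06-2X/6-31G(d), 26.4 kcal/mol at ωB97X-D/def2-SVP and 28.5 kcal/mol at ωB97M-V/def2-TZVP. I note one shift: set against B3LYP-D3(BJ)/def2-SVP, ωB97X-D/def2-SVP//B3LYP-D3(BJ)/def2-SVP raises the barrier, counted from the separated molecules, by 5.4 kcal/mol, both in electronic energy in the gas phase.

The medium comes at the end. For the polar one, going from the gas phase to a conductor-like polarizable continuum model of acetonitrile at B3LYP-D3(BJ)/def2-SVP, in electronic energy, moves the barrier, counted from the separated molecules, by 0.4 kcal/mol, which counts as about the same. For the other, going from the gas phase to the SMD (solvation model based on density) continuum model of toluene at B3LYP-D3(BJ)/def2-SVP, in electronic energy, moves the barrier, counted from the separated molecules, by 0.2 kcal/mol, which counts as about the same.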